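Student: In `c1[nH]c[c:5]([NH2:7])[n:1]1>>c1[nH][cH+][nH:1][c:5]1[NH-:7]`, which bonds have to change, and how far does the barrier of this step depend on the kind of calculation?

Tutor: N1-H7 has to be made and N7-H7 has to be broken. A class here gathers steps in which the same bonds change; in this step a hydrogen-nitrogen bond forms and a hydrogen-nitrogen bond breaks; its fellow members are steps that start from one molecule, from two public data sets, recomputed here. In the steps of one class the same bonds change and the same ones share an atom; the members have at most 10 non-hydrogen atoms.

The reactant is an aminoimidazole, a neutral five-membered ring of three carbon atoms and two nitrogen atoms. C5 is one of those carbons and carries the amino group, whose nitrogen is N7; N7 bears two hydrogens, and H7 is one of them. N1 is the ring nitrogen bonded to C5, and its other ring neighbour is the carbon that stands between the two ring nitrogens. N1 carries no hydrogen in the reactant, while the ring's other nitrogen carries one. N7 and N1 are both bonded to C5, so H7 passes between two atoms that share one carbon neighbour. In the product N1 bears the former H7, N7 is left with one hydrogen and a formal negative charge, and the ring carbon between the two ring nitrogens bears a formal positive charge. The two formal charges cancel.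

Gas phase, electronic energies, barriers from the minimum at the reactant end of the path; the geometries come from B3LYP-D3(BJ)/def2-SVP. +3.0 kcal/mol: by so much this step's barrier moves from B3LYP-D3(BJ)/def2-SVP, 60.8 kcal/mol, to ωB97M-V/def2-TZVP, 63.8 kcal/mol. For that change the class's median is +1.8 kcal/mol over 75 steps computed alike; eight of ten lie between -1.5 kcal/mol and +3.0 kcal/mol; this step lies at the upper edge of that span. Here the allowance outweighs the class's median move, +1.8 kcal/mol; what carries over to a next step computed alike is the barrier at B3LYP-D3(BJ)/def2-SVP plus the class's median, with an allowance of 3.3 kcal/mol, as an estimate of the barrier at ωB97M-V/def2-TZVP: the sum lay that near in eight of ten or more of the steps counted. If nothing is added, this step's barrier at B3LYP-D3(BJ)/def2-SVP is 3.0 kcal/mol off the one at ωB97M-V/def2-TZVP; with the median added the sum reads 62.6 kcal/mol and misses by 1.2 kcal/mol: within the allowance. This step belongs to the 75 steps counted.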